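2-fluorophenyl member: `CC[N+:6](=[CH2:7])[O-:2].Fc1ccccc1[C:4]#[CH:9]>>CC[N:6]1[CH2:7][CH:9]=[C:4](c2ccccc2F)[O:2]1`

Difluoromethyl member: `CC[N+:6](=[CH2:7])[O-:2].FC(F)[C:4]#[CH:9]>>CC[N:6]1[CH2:7][CH:9]=[C:4](C(F)F)[O:2]1`

Taken from left to right as drawn, the one reaction is a 1,3-dipolar cycloaddition of a nitrone to an alkyne and so is the other.

Same nitrone on the left-hand side of both the 2-fluorophenyl member and the difluoromethyl member: an ethyl group on N6, N6 double-bonded to the methylene carbon C7 and carrying a formal plus charge, and O2 on N6 with a formal minus charge. Its partner on the left-hand side of each is a terminal alkyne, C4 triple-bonded to C9, with hydrogen on C9. The right-hand side of each is one molecule, a five-membered ring running N6, C7, C9, C4, O2 and back to N6. New in that ring are C7-C9 and O2-C4; both form in each reaction. C7-N6 drops to a single bond. C9-C4 is triple on the left and double on the right. The formal charges on N6 and O2 are gone. The one changed group sits on C4: a 2-fluorophenyl group in the 2-fluorophenyl member, a difluoromethyl group in the difluoromethyl member. On both sides it is bonded directly to C4, an atom whose bonds change, and on the right C4 is the ring carbon bearing O2. Its fluorine atoms sit further off, outside the ring.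

Neither the kind of energy nor the level changes: each number is an electronic reaction energy at B3LYP-D3(BJ)/def2-SVP; structures are not part of the comparison: reactants and products are the gas-phase ones in both media; right-hand side less left-hand side, taken between the separate, relaxed molecules of the two sides: that is either member's reaction energy; which member has the lower, that is the more negative, reaction energy is said only for differences above 1.0 kcal/mol.

The 2-fluorophenyl member has a reaction energy of -51.7 kcal/mol in the gas phase, the difluoromethyl member one of -53.9 kcal/mol, so that the difluoromethyl member lies 2.2 kcal/mol lower.

The reaction energies in a conductor-like polarizable continuum model of toluene are -48.7 kcal/mol (the 2-fluorophenyl member) and -51.1 kcal/mol (the difluoromethyl member); the two differ by 2.4 kcal/mol, with the difluoromethyl member the lower.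

Subtracting the 2-fluorophenyl member's reaction energy from the difluoromethyl member's gives the energy of a formal exchange: the difluoromethyl member's reaction forwards, the 2-fluorophenyl member's backwards.

The step from the gas phase to the conductor-like model of toluene changes the reaction energy of the 2-fluorophenyl member by +3.0 kcal/mol and that of the difluoromethyl member by +2.8 kcal/mol; with its sign, the difference is -2.2 kcal/mol before and -2.4 kcal/mol after the change, 0.2 kcal/mol apart.

From 307 reactions of this class 301 pairs were formed and counted: one reaction energy shifts by 2.9 kcal/mol and a pair's difference by 0.2 kcal/mol (median sizes); in eight pairs out of ten the difference changes by 0.5 kcal/mol at most; of 193 pairs with a lower member in the gas phase, that member is still the lower in the conductor-like model of toluene in 183, the other one in none, and the call is too close in 10; this pair was itself counted.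

On a further pair from this class, the difference in the gas phase is kept as the estimate in the conductor-like model of toluene, with 0.5 kcal/mol either way covering eight cases out of ten; the ranking is kept in 183 of 193 ranked pairs; single reaction energies are shifted at least twice as much, 2.9 kcal/mol against 0.2 kcal/mol in the median; the counts compare one setting with the other and give no verdict on the continuum model.

This pair's own difference changes by 0.2 kcal/mol between the two settings, within the rule's 0.5 kcal/mol; the ranking is the same both times: the difluoromethyl member lies lower in the gas phase and in the conductor-like model of toluene.

How often such an estimate holds was counted on some computed cases of the class; for further cases it may hold less often.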